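Looking at `c1(cc2c(ccc(c2)NC(=O)C(=C)Br)n1C)[C:3](=O)[O-:9].[CH2:4]([Br:7])C=C>>c1c(cc2c(c1)n(C)c(c2)[C:3]([O:9][CH2:4]C=C)=O)NC(=O)C(=C)Br.[Br-:7]`, the forecaster pictured O9 attacking C4 from the back side and expelling bromide. The step is a halide displacement at carbon by a carboxylate.

What has to be known? The height of the barrier, and the lengths of O9-C4 and C4-Br7 in the transition state. The forecaster reasoned that the carboxylate would be a strong nucleophile with nothing to shed before attack. It thought that charge shared between two oxygens would make O9 less aggressive. Bromide should be a good leaving group. The vinyl group should stabilise the transition state by overlap of its pi system with the bonds at C4. As a primary carbon, C4 should be open to attack. The forecaster concluded that the barrier should be lower than for a simple alkyl bromide.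

What of the lengths? The forecaster expected a clearly exothermic step because a strong carbon-oxygen bond would form and bromide would be a very stable anion. The transition state should therefore be somewhat early. C4-Br7 should be moderately stretched, and O9-C4 should remain long against its final length.

Each of these claims needs a number. Both geometries and energies stem from a neural network potential, OrbMol v2. The scale is gas-phase electronic energy, from the complex of the two partners, if nothing else is said. The charges and the Wiberg bond orders stem from GFN2-xTB.

How high is the barrier? The calculation finds a 13.7 kcal/mol barrier. The blind forecast of 12.0 kcal/mol for the barrier lies 1.7 kcal/mol under the calculated value. A single initial conformer lies behind the barrier.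

The forming bond needs a yardstick. The product supplies it, with O9-C4 at 1.44 Å in the path's last minimum. And at the transition state? The computed structure has O9-C4 of length 2.07 Å in the transition structure. The forecast of 2.03 Å for O9-C4 is 0.04 Å shorter than the calculated value.

How much bonding does that distance carry? The calculation assigns an O9-C4 bond order of 0.29. What of the carboxylate's own link, C3-O9? That link shows a C3-O9 bond order of 1.40. What angle do O9 and Br7 make at C4? The computed geometry has an angle O9-C4-Br7 of 166° at the saddle point.

The anion is the substrate here, and the other reactant is the allyl bromide. Has charge moved between them? The substrate has given up charge at the saddle point, and the allyl bromide has taken up charge at the saddle point.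

Only the breaking bond remains. What is left of C4-Br7? It carries a C4-Br7 bond order of 0.47 in the transition structure. How far has it stretched? The yardstick is a C4-Br7 distance of 1.98 Å at the path's reactant end. Against that stands a C4-Br7 distance of 2.48 Å at the transition state. The guess of 2.33 Å for C4-Br7 is 0.15 Å shorter than the calculated value. The potential imitates ωB97M-V with def2-TZVPD.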